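Two groups stand at the reacting atoms of `Br/[CH:6]=[CH:3]/[CH:7]=[CH2:9].C1CC1[CH:2]=[O:8]>>Br[C@@H:6]1[CH:3]=[CH:7][CH2:9][C@@H:2](C2CC2)[O:8]1`: a bromine on C6, at one end of the diene, and a cyclopropyl ring on C2, the carbonyl carbon of the aldehyde. As drawn, from left to right, this step is a hetero-Diels-Alder reaction of a diene with a heterodienophile.

The diene `[CH2:9]=[CH:7]/[CH:3]=[CH:6]/Br` is an open chain of four carbons, C6, C3, C7 and C9, with the double bonds C3-C6 and C9-C7 joined through the single bond C7-C3. The bromine on C6 and the carbon C7 on C3 are drawn trans across the C3-C6 double bond. C6 carries the bromine and one hydrogen, C3 and C7 carry one hydrogen each, and C9 is a methylene end with two hydrogens. The partner `[O:8]=[CH:2]C1CC1` brings one reacting double bond, C2-O8. C2 carries one hydrogen and the three-membered carbon ring, whose own bonds stay outside the changes of this step.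

The product as drawn pairs the ends of the diene with the ends of the carbonyl group. Two bonds form: C9-C2, a new carbon-carbon bond, and C6-O8, a new carbon-oxygen bond. C3-C6 drops to a single bond, C9-C7 drops to a single bond, C2-O8 drops to a single bond, and C7-C3 rises to a double bond. The product `Br[C@@H:6]1[CH:3]=[CH:7][CH2:9][C@@H:2](C2CC2)[O:8]1` holds a new six-membered ring of five carbons and one oxygen. In it, C6 bears the bromine and O8, C2 bears the cyclopropyl ring and O8, and both carbons are stereocentres, each drawn with a defined configuration.

The geometries come from B3LYP-D3(BJ)/def2-SVP; the barriers, electronic energies in the gas phase, count from the separated molecules. The path computed for this step runs through the exo saddle point. This step's barrier is 32.8 kcal/mol at B3LYP/def2-SVP and 25.5 kcal/mol at B3LYP-D3(BJ)/def2-SVP: it moves by -7.3 kcal/mol. Among the 638 steps of its class computed alike the median move is -7.2 kcal/mol; between -8.9 kcal/mol and -6.0 kcal/mol lie eight of ten: this step lies inside that span. Add the class's median to a barrier at B3LYP/def2-SVP: in eight of ten or more of these steps the sum lay within 1.7 kcal/mol of the barrier at B3LYP-D3(BJ)/def2-SVP; on a next step of the class allow for as much. On this step itself 32.8 kcal/mol with the median added gives 25.6 kcal/mol, 0.1 kcal/mol from the 25.5 kcal/mol at B3LYP-D3(BJ)/def2-SVP: within that allowance.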